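How far along its path does the saddle point of this step lie, `O=[S:8]1(=O)[CH2:7][CH:9]=[C:5](c2ccncc2)[CH2:2]1>>O=[S:8]=O.c1cc([C:5]([CH:9]=[CH2:7])=[CH2:2])ccn1`, and does it stand with the other steps of its kind?

Take the bonds one at a time, by their labels. C7-S8 breaks and C2-S8 breaks, which frees the sulfur from both of its carbons. C7-C9 rises to a double bond, C5-C2 rises to a double bond, and C9-C5 drops to a single bond. The step drawn here, read from left to right, is a cheletropic loss of sulfur dioxide from a 3-sulfolene to a diene.

Now look at what each molecule is. The reactant, `O=[S:8]1(=O)[CH2:7][CH:9]=[C:5](c2ccncc2)[CH2:2]1`, is one molecule with a five-membered ring, and that ring runs from S8 through C7, C9, C5 and C2 back to S8. S8 carries two oxygens, each drawn with a double bond, and both stay on it: the sulfur leaves as sulfur dioxide, `O=S=O`. The four carbons of the ring stay joined as an open chain, in the order C2, C5, C9, C7, and that chain is the diene `C=CC(=C)c1ccncc1`. One molecule gives two, and no hydrogen moves from one carbon to another.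

The one carbon-carbon double bond of the ring lies at C9-C5. The diene has two, at C7-C9 and C5-C2, joined by C9-C5 as the single bond between them.

Next, what sits on the reacting atoms. C7 and C2 are both methylene carbons, each with two hydrogens and each bonded to S8 in the reactant, and they end as the two methylene ends of the diene. C9 bears one hydrogen. C5 bears no hydrogen; it bears a pyridine ring, joined through the ring carbon opposite the nitrogen. The two breaking bonds therefore differ in their neighbours: C2 stands next to the substituted carbon C5, and C7 stands next to C9 with its hydrogen. The pyridine ring stands the same on both sides of the arrow, on C5 throughout.

A bond's progress is the share made of its change in Wiberg bond order from end to end of the path; the energies, electronic, in the gas phase, at B3LYP-D3(BJ)/def2-SVP, count from the minimum at the reactant end of the path. The step has a barrier of 19.8 kcal/mol and a reaction energy of +1.8 kcal/mol. The saddle point in numbers: C7-S8 2.46 Å (bond order 0.28) and C2-S8 2.14 Å (bond order 0.45). At the saddle point the two breaking bonds have come 52% of their way on the mean; its class, 408 steps computed alike, has a median of 54%, with eight of ten from 50% to 58%: this step lies inside that span. Cut in two at their median reaction energy, +1.1 kcal/mol, these steps stand so: the half with the lower reaction energies has its saddle points at a median of 54%, the other half at 55%: within a point of each other: in this class the two halves do not part; this step is of the half with the higher reaction energies. Its class beside two others computed alike, in the order of their median reaction energies; each gives that median and the median of how far the bonds have come at the saddle points: 223 steps of the kind a 1,3-dipolar cycloaddition of a nitrone to an alkyne: -43.3 kcal/mol, 31%; 45 steps of the kind a 1,3-dipolar cycloaddition of an azimine to an alkene: -26.9 kcal/mol, 39%; this step's own class, 408 steps: +1.1 kcal/mol, 54%. On a next step of this step's class allow for 4 points to either side of the class's median: eight of ten or more of its steps lie within that. With the geometries unchanged, a better level, ωB97M-V/def2-TZVP, gives this step a barrier of 33.7 kcal/mol. For steps of this kind ωB97M-V/def2-TZVP puts the reaction energy about 13 kcal/mol higher than B3LYP-D3(BJ)/def2-SVP does, which would make it about +15 kcal/mol for this step. At ωB97M-V/def2-TZVP the median reaction energy for this step's class would be about +14 kcal/mol in place of +1.1 kcal/mol.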